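`C([C@@H](C(OC)=O)[N:5]1Cc2ccccc2C1)C(C)C.C=C[CH2:4][Br:8]`

A: The bonds to make and break are N5-C4 and C4-Br8, as drawn in `C([C@@H](C(OC)=O)[N:5]1Cc2ccccc2C1)C(C)C.C=C[CH2:4][Br:8]>>CC(C)C[C@H]([N+:5]1(Cc2ccccc2C1)[CH2:4]C=C)C(=O)OC.[Br-:8]`. What happens here is an SN2 attack on an alkyl halide by a tertiary amine.

B: What can we read off the structures before any energy?

A: N5 has three carbon neighbours in the substrate, and in the product it has four and a formal positive charge. C4 bears Br8 in the allyl bromide and N5 in the product, and Br8 appears as bromide.

B: What is the barrier, then? Which kind of energy do we quote, and counted from where?

A: To put a number on it, numbers mean gas-phase electronic energy, counted from the isolated molecules, where nothing else is named. Both energies and geometries rest on a neural network potential, OrbMol v2. This step has a barrier of 21.2 kcal/mol, in electronic energy, above the separated molecules. The barrier belongs to a single starting conformer.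

B: What does the next kind of energy on hand give?

A: Here the step has a barrier of 36.2 kcal/mol, in free energy (low modes after Grimme, 1 atm and 298 K), above the separate molecules. In free energy, the barrier from the isolated molecules is 15.0 kcal/mol higher than in electronic energy.

B: What does that treatment of low modes do?

A: Each vibration's entropy is placed between that of a harmonic oscillator and that of a free rotor, the softer vibrations nearer the rotor, while zero-point energy and enthalpy stay harmonic.

B: Now the zero. The two partners can be counted apart, or lying together as a pair. What does the pair give?

A: The same saddle point then carries a barrier of 29.5 kcal/mol, in electronic energy, above the two partners' complex. Counting from the partners' complex instead of the separate molecules adds 8.3 kcal/mol to the electronic barrier.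

B: And the free-energy figure from that pair?

A: The calculation places it at a barrier of 31.4 kcal/mol, in free energy, above the two partners' complex. The potential was built to copy ωB97M-V in def2-TZVPD.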